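`CC(=O)Oc1cc[c:6]([O:5]/[C:8](C)=[N:1]/C)cc1`

Start with the drawing. Ring carbon C6 carries the oxygen O5, and O5 is joined to C8. C8 carries a methyl group and a double bond to N1, and N1 carries a methyl group of its own. Across the ring from C6 sits an acetate ester, which stays unchanged from one side of the drawing to the other.

The step as drawn is `CC(=O)Oc1cc[c:6]([O:5]/[C:8](C)=[N:1]/C)cc1>>CC(=O)Oc1cc[c:6]([N:1](C)[C:8](C)=[O:5])cc1`.

The step drawn here, read from left to right, is a Chapman rearrangement.

C6-N1 forms and C6-O5 breaks, so the ring carbon swaps oxygen for nitrogen. C8-N1 drops to a single bond, and O5-C8 rises to a double bond. Both methyl groups stay where they were.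

The forecaster reasoned that N1 would attack C6 while O5 left that same carbon. It argued that both ends being tied to C8 would leave the geometry badly pinched. It reasoned that such a pinched shift would be slow. The forecaster judged that the ester oxygen on the ring would slightly raise the cost of attack at C6. The forecaster reasoned that the amide carbonyl would be the more stable arrangement. It thought the lost bond from the ring to oxygen would cost something, but it concluded that the net change should be clearly downhill.

So how high is the pass? What follows is electronic energy at ωB97M-V/def2-TZVP on geometries from B3LYP-D3(BJ)/def2-SVP in the gas phase wherever nothing else is named, with each barrier counted from the reactant at its lowest located minimum. For this saddle point the calculation gives a barrier of 40.7 kcal/mol in electronic energy above the reactant at its lowest located minimum at ωB97M-V/def2-TZVP//B3LYP-D3(BJ)/def2-SVP in the gas phase. The blind forecast of 38.0 kcal/mol for the barrier in electronic energy above the reactant at its lowest located minimum at ωB97M-V/def2-TZVP//B3LYP-D3(BJ)/def2-SVP in the gas phase lies 2.7 kcal/mol under the calculated value.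

The minimum at the reactant end of the path is a starting point of its own, and from there the climb comes out as a barrier of 40.7 kcal/mol in electronic energy above the minimum at the reactant end of the path at ωB97M-V/def2-TZVP//B3LYP-D3(BJ)/def2-SVP in the gas phase.

How far does the number move with the method? The barrier in electronic energy above the reactant at its lowest located minimum in the gas phase, always with the saddle point and the minima on both sides as optimised at B3LYP-D3(BJ)/def2-SVP, comes to 40.9 kcal/mol at B3LYP-D3(BJ)/def2-SVP, 40.2 kcal/mol at B3LYP-D3(BJ)/def2-TZVP, 40.5 kcal/mol at ωB97X-D/6-311+G(d,p), 40.9 kcal/mol at ωB97X-D/def2-TZVP and 40.7 kcal/mol at ωB97M-V/def2-TZVP. Set against B3LYP-D3(BJ)/def2-SVP, B3LYP-D3(BJ)/def2-TZVP//B3LYP-D3(BJ)/def2-SVP moves the barrier, counted from the reactant at its lowest located minimum, by 0.7 kcal/mol, which counts as about the same, both in electronic energy in the gas phase. Then set against B3LYP-D3(BJ)/def2-SVP, ωB97X-D/6-311+G(d,p)//B3LYP-D3(BJ)/def2-SVP moves the barrier, counted from the reactant at its lowest located minimum, by 0.4 kcal/mol, which counts as about the same, both in electronic energy in the gas phase. For the remaining method, set against B3LYP-D3(BJ)/def2-SVP, ωB97X-D/def2-TZVP//B3LYP-D3(BJ)/def2-SVP moves the barrier, counted from the reactant at its lowest located minimum, by 0.0 kcal/mol, which counts as about the same, both in electronic energy in the gas phase.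

Where does the step lead? The path ends with a -18.3 kcal/mol reaction energy in electronic energy between the minima at the two ends of the path at ωB97M-V/def2-TZVP//B3LYP-D3(BJ)/def2-SVP in the gas phase. The same two ends give a -19.3 kcal/mol reaction energy in electronic energy between the minima at the two ends of the path at B3LYP-D3(BJ)/def2-SVP in the gas phase. The separate molecules give a -20.9 kcal/mol reaction energy in electronic energy between the separate, relaxed molecules of the two sides at ωB97M-V/def2-TZVP//B3LYP-D3(BJ)/def2-SVP in the gas phase. The blind forecast of -17.0 kcal/mol for the reaction energy in electronic energy between the separate, relaxed molecules of the two sides at ωB97M-V/def2-TZVP//B3LYP-D3(BJ)/def2-SVP in the gas phase lies 3.9 kcal/mol over the calculated value.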